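Look at what the drawing puts on and next to the reacting atoms: `C/[N:6]=[C:8](C(F)F)/[CH:1]=[C:3](/C)[O:7][C:5](C)=O>>C[N:6](/[C:8](C(F)F)=[CH:1]\[C:3](C)=[O:7])[C:5](C)=O`. As drawn, from left to right, this step is a 1,5-shift of an acyl group from oxygen to nitrogen. What do you have on the left? It is an imine and an enol ester in one chain. N6 carries a methyl group and is double-bonded to C8. C8 bears a difluoromethyl group and is joined by a single bond to C1, a carbon with one hydrogen. C1 is double-bonded to C3, and C3 carries a methyl group and O7. O7 bears the acetyl group, whose carbonyl carbon is C5, with a methyl group and a doubly bonded oxygen of its own. And on the right? You have an enamide: N6 is an amide nitrogen with three carbons on it, namely a methyl group, C8 and the acetyl carbon C5. The chain ends in a methyl ketone, with C3 as its carbonyl carbon and O7 as its carbonyl oxygen. Which bonds are new, and which are gone? N6-C5 forms and O7-C5 breaks. Along the chain, N6-C8 drops to a single bond, C8-C1 rises to a double bond, C1-C3 drops to a single bond, and C3-O7 rises to a double bond. Reaction energies are differences between the reactant and the product, each at its lowest located minimum; both levels are run on one set of geometries, from B3LYP-D3(BJ)/def2-SVP; the comparison is of electronic energies in the gas phase. At B3LYP-D3(BJ)/def2-SVP this step's reaction energy is -12.7 kcal/mol; at ωB97M-V/def2-TZVP it is -12.1 kcal/mol; the shift is +0.6 kcal/mol. Within the class, over 156 counted steps, the shift has its median at +2.6 kcal/mol; +0.7 kcal/mol to +3.4 kcal/mol holds eight of ten; this step, one of those counted, lies under that span. On a further step of the class, add 2.6 kcal/mol to its reaction energy at B3LYP-D3(BJ)/def2-SVP to estimate the one at ωB97M-V/def2-TZVP, usually to within 1.9 kcal/mol, that span's farthest reach from its median; what the margin covers is the shift's spread among the counted steps, not the error of either level. On this step: -12.7 kcal/mol plus 2.6 kcal/mol gives -10.1 kcal/mol; the value computed at ωB97M-V/def2-TZVP is -12.1 kcal/mol; 2.0 kcal/mol apart, outside the margin.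

How often such an estimate holds was counted on some computed cases of the class; for further cases it may hold less often.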